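`C/[N+:3]([CH2-:6])=[CH:5]\C.CS[C:2]#[C:8]C`

The one position that varies in this series is the group on C2, one of the two carbons of the alkyne, and four groups are tried there: methylthio, ethyl, hydroxymethyl and methoxy. The reaction of the methylthio member, as drawn, is `C/[N+:3]([CH2-:6])=[CH:5]\C.CS[C:2]#[C:8]C>>CS[C:2]1=[C:8](C)[CH2:6][N:3](C)[C@H:5]1C`. The molecule `[CH2-:6]/[N+:3](C)=[CH:5]/C` is common to all four members: a methylene end C6 with a formal negative charge is bound to N3 with a formal positive charge, N3 is doubly bound to C5, and N3 and C5 each carry a methyl group. The other reactant changes from member to member: `C[C:8]#[C:2]SC`, `C[C:8]#[C:2]CC`, `C[C:8]#[C:2]CO` and `C[C:8]#[C:2]OC`, each with a methyl group on C8 and the varied group on C2. In every member two bonds form, C5-C2 and C6-C8, and the reacting atoms C5, N3, C6, C8 and C2 form a ring at the transition state. C5-N3 drops to a single bond, and the triple bond between C2 and C8 is a double bond in the product `CSC1=C(C)CN(C)[C@H]1C`.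

The varied group sits directly on a reacting atom, C2, the carbon that bonds to C5. The members fall into two kinds as drawn. In the methylthio and methoxy members a sulfur or an oxygen atom is bound directly to C2. In the ethyl and hydroxymethyl members a methylene carbon is bound to C2, and the hydroxymethyl member has its oxygen on that methylene carbon. Several questions are open. How high is the climb to the transition state in each member? Which other quantity moves along with it? How far has each new bond come, and what charge do the two carbons of the former triple bond carry?

In what comes next, unless something else is named, an energy here is an electronic energy at ωB97M-V/def2-TZVP on geometries from B3LYP-D3(BJ)/def2-SVP in the gas phase and a barrier is counted from the separated molecules. The computed barriers stand, in rising order of the barrier in electronic energy above the separated molecules at ωB97M-V/def2-TZVP//B3LYP-D3(BJ)/def2-SVP in the gas phase: the methylthio member, -3.5 kcal/mol; the hydroxymethyl member, -1.6 kcal/mol, and the methoxy member, -0.6 kcal/mol, about the same; the ethyl member, 1.2 kcal/mol. The whole step gives a second row of values, in rising order of the reaction energy in electronic energy between the separate, relaxed molecules of the two sides at ωB97M-V/def2-TZVP//B3LYP-D3(BJ)/def2-SVP in the gas phase: the methoxy member, -98.5 kcal/mol; the methylthio member, -91.9 kcal/mol, and the hydroxymethyl member, -91.6 kcal/mol, about the same; the ethyl member, -89.7 kcal/mol.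

The geometry of the saddle point comes next, and for the progress and charges discussed with it, by bond order is meant the Wiberg bond order in the IAO basis, by charge the IAO charge, at B3LYP-D3(BJ)/def2-SVP. Where on the path does the saddle point lie? The transition state is early in all four members. Across the new bond to the varied carbon, the distances run, in rising order of the length of C5-C2 at the transition state: the methoxy member, 2.51 Å; the ethyl member, 2.56 Å; the hydroxymethyl member, 2.60 Å; the methylthio member, 2.71 Å.

Does the C5-C2 distance at the transition state go along with the barrier here?

Among the four members, in four of the five pairs that differ in both, the lower barrier in electronic energy above the separated molecules at ωB97M-V/def2-TZVP//B3LYP-D3(BJ)/def2-SVP in the gas phase goes with the longer C5-C2 distance at the transition state, in the other one with the shorter.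

The second new bond, C6-C8, ends at the carbon that bears the methyl group. Its distances at the saddle point run, in rising order of the length of C6-C8 at the transition state: the ethyl member, 2.52 Å, and the hydroxymethyl member, 2.53 Å, and the methylthio member, 2.53 Å, about the same; the methoxy member, 2.74 Å. How far has each new bond come in the ethyl, hydroxymethyl and methylthio members? C6-C8 and C5-C2 are about equally far along at the transition state of the ethyl member, and C6-C8 and C5-C2 are about equally far along at the transition state of the hydroxymethyl member. At the transition state of the methylthio member, C6-C8 and C5-C2 are about equally far along.

What charge sits on the varied carbon C2? The calculation assigns 0.08 e on C2 at the transition state of the methoxy member and -0.11 e on C2 at the transition state of the ethyl member. The two remaining members carry -0.13 e on C2 at the transition state of the hydroxymethyl member and -0.28 e on C2 at the transition state of the methylthio member. On C8, the other carbon of the former triple bond, the charges run, in rising order of the charge on C8 at the transition state: the methoxy member, -0.16 e; the ethyl member, -0.08 e, and the methylthio member, -0.08 e, and the hydroxymethyl member, -0.07 e, about the same.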